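`C[C:6]1=[C:1](c2cccc(F)c2)[C@@H:3]2CC[C@H:7]1[C:4]2=[O:8]>>C[C:6]1=[CH:7]CC[CH:3]=[C:1]1c1cccc(F)c1.[C-:4]#[O+:8]`

`C[C:6]1=[C:1](Oc2ccccc2)[C@H:3]2CC[C@@H:7]1[C:4]2=[O:8]>>C[C:6]1=[CH:7]CC[CH:3]=[C:1]1Oc1ccccc1.[C-:4]#[O+:8]`

Each of the two reactions drawn here, read from left to right, is a cheletropic loss of carbon monoxide from a cyclic ketone to a diene.

Same in both: the skeleton. Each reactant is a bicyclic ketone, a six-membered carbon ring made of C1, C3, two methylene carbons, C7 and C6, with the carbonyl carbon C4 bridging C3 and C7. O8 is the carbonyl oxygen on C4. C1 and C6 share the ring's double bond, and C6 carries a methyl group. C3 and C7 are the bridgeheads, each with one hydrogen.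

The bond changes are the same for both members. Two bonds break, C3-C4 and C7-C4, and no bond forms between atoms that were apart. C3-C1 rises to a double bond, C6-C7 rises to a double bond, C4-O8 rises to a triple bond, and C1-C6 drops to a single bond.

The one thing changed is the group on C1. In the 3-fluorophenyl member, a ring carbon of the aryl group is bonded straight to C1, and the fluorine stands meta to that carbon. In the phenoxy member, C1 is bonded to an oxygen, and that oxygen is bonded to an unsubstituted phenyl ring. C1 keeps all its neighbours, and its bonds to C3 and C6 change order. It stands next to C3, an atom that loses a bond, and two bonds from C4.

Each member gives carbon monoxide, made of C4 and O8, and a cyclohexadiene that keeps the methyl group on C6 and the member's group on C1.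

All barriers here are electronic energies from one level, B3LYP-D3(BJ)/def2-SVP; a gap is called only where it is larger than 1.0 kcal/mol; the energies in both media rest on the geometries optimised in the gas phase; a barrier means, for both members, the height above the reactant at its lowest located minimum.

The 3-fluorophenyl member comes to a barrier of 36.5 kcal/mol in the gas phase, the phenoxy member to one of 33.8 kcal/mol: the two lie 2.7 kcal/mol apart, and the phenoxy member has the lower barrier.

In a conductor-like polarizable continuum model of toluene the barrier is 37.7 kcal/mol for the 3-fluorophenyl member and 34.8 kcal/mol for the phenoxy member; between the two lies a gap of 2.9 kcal/mol, the phenoxy member being the lower.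

The barriers move by +1.2 kcal/mol for the 3-fluorophenyl member and by +1.0 kcal/mol for the phenoxy member between the gas phase and the conductor-like model of toluene; the gap between the two, counted as the phenoxy member's barrier less the 3-fluorophenyl member's, changes from -2.7 kcal/mol to -2.9 kcal/mol, by 0.2 kcal/mol.

Taking the counted pairs of the class together, 320 pairs of 264 reactions, the sizes of the moves have these medians: 1.1 kcal/mol for a barrier, 0.1 kcal/mol for a gap; for eight of ten gaps the move is 0.3 kcal/mol or less; counted over the 131 pairs whose gap is called in the gas phase: the same order in the conductor-like model of toluene in 122, the other order in none, too close to call in 9; the count takes in this pair too.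

For a further pair of this class, the gap in the gas phase carries over to the conductor-like model of toluene as it is, within 0.3 kcal/mol in eight cases of ten; against a gap's 0.1 kcal/mol, a barrier's own median move is 1.1 kcal/mol: twice as much or more; these numbers leave aside how near the continuum model comes to the truth.

The gap of this pair moves by 0.2 kcal/mol, which lies within the 0.3 kcal/mol that covers eight cases of ten; the pair's order holds: the phenoxy member has the lower barrier in the gas phase and in the conductor-like model of toluene.

How often such an estimate holds was counted on some computed cases of the class; for further cases it may hold less often.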